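Two ketenes stand on the left of the arrow, and I look straight at what sits on the carbons that will react: `ClC=[C:9]=[O:1].C[C:5](Cl)=[C:3]=O>>C[C@@:5]1(Cl)/[C:9](=C/Cl)[O:1][C:3]1=O`. In `ClC=[C:9]=[O:1]` the middle carbon C9 carries O1 on one side, and on the other side a carbon bearing one chlorine and one hydrogen. In `C[C:5](Cl)=[C:3]=O` the middle carbon C3 carries its own oxygen on one side, and on the other side C5, which bears a methyl group and a chlorine. So both partners have a chlorine on the end carbon, and the only difference in the groups is a hydrogen on one and a methyl group on the other.

What comes out is `C[C@@:5]1(Cl)/[C:9](=C/Cl)[O:1][C:3]1=O`. Walk round the ring as drawn and you meet C5, C9, O1 and C3, then back to C5: four atoms, three of them carbon and one oxygen. C5-C9 forms, a new carbon-carbon bond between the end carbon of one partner and the middle carbon of the other. C3-O1 forms as well, a new carbon-oxygen bond that ties the oxygen of one partner to the middle carbon of the other. So two bonds form in the same step, and each partner gives one of its double bonds to the ring. C5-C3 drops to a single bond, and C9-O1 drops to a single bond. The rest of each ketene stays out of the ring: C3 keeps its own oxygen as a carbonyl group, and C9 keeps its double bond to the carbon with the chlorine and the hydrogen. C5 ends up with four different groups on it: the methyl group, the chlorine, C9 and C3. So the question for the step is a plain one: how high is the barrier to join these two ketenes this way?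

No structure was relaxed in a solvent: each number there rests on single points at the gas-phase geometries and is set against the gas phase; energies are electronic, at B3LYP-D3(BJ)/def2-SVP, the barrier counted from the complex of the two partners; 0.5 kcal/mol or less counts as about the same. For the step as drawn, the calculation finds a barrier of 14.7 kcal/mol in the gas phase. For acetonitrile, the conductor-like model lowers the barrier by 6.2 kcal/mol; SMD lowers it by 5.6 kcal/mol. For toluene, the conductor-like model lowers the barrier by 3.2 kcal/mol; SMD lowers it by 2.5 kcal/mol. In the conductor-like model the barrier comes out 3.0 kcal/mol lower in acetonitrile than in toluene. By charge is meant the IAO charge. In the drawn structures, the labelled atoms are the ketene carbons C9 and C3, the end carbon C5 and the oxygen O1, and the bonds that change at them are C5-C9 and C3-O1, which form, and C5-C3 and C9-O1, which drop to single bonds. At the transition state the labelled atoms bear about as much charge, signs aside, as at the reactant end of the path. Take 100 steps computed alike whose labelled atoms bear about as much charge, signs aside, at the transition state: acetonitrile in the conductor-like model lowers the barrier in 51 of them, leaves it about the same in 33 and raises it in 16; this step is among the 51 with the lower barrier; in SMD acetonitrile lowers this step's barrier.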